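Notes on what "the barrier" means for this one step. Read the drawing first: `[C@H]1([N:1](CCN(C1)c1cc2oc(=O)c(-c3nc4c(nc(cn4c3)C)C)cc2cc1)CC)C.[CH3:7][Cl:3]>>CC[N@@+:1]1([CH3:7])CCN(c2ccc3cc(-c4cn5cc(C)nc(C)c5n4)c(=O)oc3c2)C[C@@H]1C.[Cl-:3]`. In the substrate, N1 carries an ethyl group, and one of its two ring neighbours bears a methyl group. The other ring nitrogen carries the fused ring system, which sits well away from the reacting atoms in the drawing only in the sense that several bonds lie between them. In the chloromethane, C7 carries three hydrogens and Cl3. In the product, N1 carries four carbons and a formal positive charge, and Cl3 is a chloride anion. So N1-C7 forms and C7-Cl3 breaks.

What happens here is a displacement of halide from an alkyl halide by a tertiary amine.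

How high is the saddle point of this step? Which kind of energy does that number use? And what becomes of the number when the count opens from the two partners lying together, and from the separated molecules no more?

A note for all the figures here: barriers count from the separate molecules, in gas-phase electronic energy, if nothing else is said. Behind both energies and geometries stands a neural network potential named OrbMol v2.

The saddle point stands at a barrier of 30.1 kcal/mol in electronic energy above the isolated molecules. The path was followed from one starting conformer.

Free energy comes next, and it needs a treatment of the soft vibrations. In the treatment of low modes after Grimme, each vibration's entropy lies between that of a harmonic oscillator and that of a free rotor, the softer the vibration the closer to the rotor, while zero-point energy and enthalpy stay harmonic. With this in place, the saddle point stands at a barrier of 43.4 kcal/mol in free energy (298 K and 1 atm, low modes treated after Grimme) above the separated molecules. Set beside the first figure, on the scale of free energy, the barrier counted from the separate molecules stands 13.3 kcal/mol higher than in electronic energy.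

Now the other question, where the count opens. The same saddle point also carries a barrier of 32.8 kcal/mol in electronic energy above the two partners' complex. From the complex of both partners the electronic barrier is 2.7 kcal/mol higher than from the separate molecules. The free-energy counterpart is a barrier of 36.1 kcal/mol in free energy above the two partners' complex. The potential was fitted to ωB97M-V in def2-TZVPD.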